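One group differs between the two structures. Both reactants, `COC(OC)[C@H](C)[c:4]1[n:7][s:9][c:5](=O)[o:8]1` and `C[C@H](C[Si](C)(C)C)[c:4]1[n:7][s:9][c:5](=O)[o:8]1`, have a ring of five atoms in which C4 is bonded to N7 and O8, N7 to S9, S9 to the carbonyl carbon C5, and C5 back to O8. Outside the ring, C4 carries a carbon that bears a methyl group and a hydrogen, and the fourth substituent on that carbon is the variable: a dimethoxymethyl group in one member, a (trimethylsilyl)methyl group in the other. The step has the same form in both, here drawn for the dimethoxymethyl member: `COC(OC)[C@H](C)[c:4]1[n:7][s:9][c:5](=O)[o:8]1>>COC(OC)[C@H](C)[C:4]#[N+:7][S-:9].O=[C:5]=[O:8]`. C4-O8 breaks and S9-C5 breaks. C5-O8 rises to a double bond, and these two atoms leave with the carbonyl oxygen as carbon dioxide. C4-N7 rises to a triple bond, and N7 and S9 stay on the side chain as its end. The varied group stands on none of these atoms: it hangs on the carbon next to C4, outside the ring.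

What does a change at that position do to the barrier, and what does it do to the transition state of each member? The level is ωB97M-V/def2-TZVP//B3LYP-D3(BJ)/def2-SVP in the gas phase and the energies are given in electronic energy, unless something else is named; a barrier is counted from the reactant at its lowest located minimum. From the dimethoxymethyl member to the (trimethylsilyl)methyl member the barrier in electronic energy above the reactant at its lowest located minimum at ωB97M-V/def2-TZVP//B3LYP-D3(BJ)/def2-SVP in the gas phase goes up by 1.1 kcal/mol, from 37.4 kcal/mol to 38.5 kcal/mol.

Now the transition states. The group stands on the carbon next to C4. The bond to take up now is C4-O8, then S9-C5, which shares no atom with C4. By bond order is meant the Wiberg bond order in the IAO basis, at B3LYP-D3(BJ)/def2-SVP. Which of these two bonds has come further in each member? At the transition state of the dimethoxymethyl member, S9-C5 is less advanced than C4-O8, and at the transition state of the (trimethylsilyl)methyl member, S9-C5 is less advanced than C4-O8. How do the two members compare in the progress of each bond and in the evenness of the change? The two members are about the same in the mean share of their change in bond order that the two breaking bonds have made, the share of its change in bond order that C4-O8 has made, the share of its change in bond order that S9-C5 has made and the synchronicity, all at the transition state. Where along the path does the saddle point stand? The transition state is late in both members. And where does the step end? The reaction energy in electronic energy between the separate, relaxed molecules of the two sides at ωB97M-V/def2-TZVP//B3LYP-D3(BJ)/def2-SVP in the gas phase for the dimethoxymethyl member, 21.3 kcal/mol, and that for the (trimethylsilyl)methyl member, 22.0 kcal/mol, are about the same. Last, for the barrier from the geometry calculation itself, the barrier in electronic energy above the reactant at its lowest located minimum at B3LYP-D3(BJ)/def2-SVP in the gas phase for the dimethoxymethyl member, 31.0 kcal/mol, is lower than that for the (trimethylsilyl)methyl member, 32.2 kcal/mol.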